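`C[CH:2](O)[CH:8](C)[CH:9]1[O:1][CH2:4]1`

Student: We put a methyl group on C8 of this ring-opening step. What does that one group change?

Tutor: What does one methyl group on C8 do to the barrier, and to each bond at the transition state? Begin with the drawings. The methyl member runs `C[CH:2](O)[CH:8](C)[CH:9]1[O:1][CH2:4]1>>C[CH:2](O)/[CH:9]=[CH:8]\C.[O:1]=[CH2:4]`, and the hydrogen member runs `C[CH:2](O)[CH2:8][CH:9]1[O:1][CH2:4]1>>C[CH:2](O)[CH:9]=[CH2:8].[O:1]=[CH2:4]`. Both reactants carry a three-membered ring with one oxygen in it, and a side chain with a hydroxyl group. Now read the labels. C9 sits in the ring with O1 and C4, and C8 joins C9 to C2, the carbon with the hydroxyl group. C2-C8 breaks, C9-C2 forms, and C9-O1 and C9-C4 both break. C9-C8 rises to a double bond, and so does C4-O1, and these two ring atoms leave as a separate small molecule. The members differ only in the group on C8: methyl in one, hydrogen in the other. That group sits directly on a reacting atom, as C8 is one end of the breaking bond C2-C8 and one end of C9-C8. How high is each barrier? Does the bond at C8 come further in one member than in the other? And where does each step end?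

Energies first: barriers are counted from the minimum at the reactant end of the path; unless something else is named they are given in electronic energy, in the gas phase, at ωB97M-V/def2-TZVP//B3LYP-D3(BJ)/def2-SVP. Put the two members side by side: going from the hydrogen member to the methyl member lowers the barrier in electronic energy above the minimum at the reactant end of the path at ωB97M-V/def2-TZVP//B3LYP-D3(BJ)/def2-SVP in the gas phase by 6.5 kcal/mol, from 87.6 kcal/mol to 81.1 kcal/mol.

Now to each transition state, bond by bond. By bond order is meant the Wiberg bond order in the IAO basis, at B3LYP-D3(BJ)/def2-SVP. C2-C8 is the bond at the varied carbon, and the bond to set it against is C9-C4: C2-C8 is further along than C9-C4 at the transition state of the methyl member, and at the transition state of the hydrogen member, C9-C4 is less advanced than C2-C8. Then comes the new bond C9-C2, against that same partner: at the transition state of the methyl member, C9-C4 is less advanced than C9-C2, and at the transition state of the hydrogen member, C9-C4 is less advanced than C9-C2. Next is C9-O1, the ring bond to oxygen, beside C9-C2: C9-O1 is further along than C9-C2 at the transition state of the methyl member, and at the transition state of the hydrogen member, C9-C2 is less advanced than C9-O1. Beside C9-C4, at the transition state of the methyl member, C9-O1 is further along than C9-C4, and C9-O1 is further along than C9-C4 at the transition state of the hydrogen member.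

How far has each bond come in one member against the other, and how evenly do the four move? The two members are about the same in the mean share of their change in bond order that the four forming and breaking bonds have made, the share of its change in bond order that C9-C2 has made, the share of its change in bond order that C2-C8 has made, the share of its change in bond order that C9-C4 has made, the share of its change in bond order that C9-O1 has made and the synchronicity, all at the transition state. And the place of the saddle point along the path? The transition state is central in both members.

Where does the step end? The reaction energy in electronic energy between the minima at the two ends of the path at ωB97M-V/def2-TZVP//B3LYP-D3(BJ)/def2-SVP in the gas phase for the hydrogen member, 9.1 kcal/mol, is higher than that for the methyl member, 7.2 kcal/mol.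

One more pair of barriers closes the answer. The calculation also gives a barrier for the methyl member of 77.9 kcal/mol in electronic energy above the minimum at the reactant end of the path at B3LYP-D3(BJ)/def2-SVP in the gas phase. Beside it stands a barrier for the hydrogen member of 83.8 kcal/mol in electronic energy above the minimum at the reactant end of the path at B3LYP-D3(BJ)/def2-SVP in the gas phase.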